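In the alkene `C[C:4]([N+](=O)[O-])=[CH2:1]`, C4 carries a methyl group and a nitro group, and C1, the other carbon of the double bond, is a methylene end with two hydrogens. In the peracid `O=[N+]([O-])c1cccc([C:8](=[O:3])[O:10][OH:9])c1`, C8 is double-bonded to O3 and attached to a benzene ring, which bears a nitro group meta to C8. O10 links C8 to the outer peroxy oxygen O9, and O9 carries H9.

What stands on the product side? There is `C[C@@:4]1([N+](=O)[O-])[CH2:1][O:9]1`, a three-membered ring of C1, C4 and O9, and beside it the carboxylic acid `O=[N+]([O-])c1cccc([C:8]([OH:3])=[O:10])c1`.

As drawn, from left to right, this step is an epoxidation of an alkene by a peracid (the Prilezhaev reaction).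

Which bonds are new? C1-O9 and C4-O9 form, and they close the ring on O9, which ends up bonded to two carbons and to no hydrogen. H9-O3 forms as well.

Which bonds are gone? O9-O10 breaks, and O9 passes from the peracid to the alkene. O9-H9 breaks, and H9 passes to O3.

What becomes of the bonds between atoms that remain joined? C1-C4 drops to a single bond. C8-O3 drops to a single bond, which makes O3 the hydroxyl oxygen of the acid. O10-C8 rises to a double bond, which makes O10 its carbonyl oxygen.

What is new at C4? Its four neighbours are now C1, O9, the methyl carbon and the nitro nitrogen, all different, and the product is drawn as one configuration at this stereocentre.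

By reaction energy is meant the difference between the separate, relaxed molecules of the two sides; both levels are run on one set of geometries, from B3LYP-D3(BJ)/def2-SVP; electronic energies in the gas phase are used throughout.

From B3LYP-D3(BJ)/def2-SVP to B3LYP-D3(BJ)/def2-TZVP this step's reaction energy goes from -49.1 kcal/mol to -46.0 kcal/mol, a shift of +3.1 kcal/mol.

In this class, with 503 steps counted, the median shift is +2.8 kcal/mol and eight of ten fall between +2.3 kcal/mol and +3.4 kcal/mol; this step is among those counted and lies inside that span.

For a further step in this class, the class's rule gives that step's reaction energy at B3LYP-D3(BJ)/def2-TZVP as the one at B3LYP-D3(BJ)/def2-SVP plus 2.8 kcal/mol, with a margin of 0.6 kcal/mol (how far that span reaches from its median); the margin tells how well the one level can stand in for the other in this class, not how accurate either is.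

This step by the rule: -49.1 kcal/mol plus 2.8 kcal/mol comes to -46.3 kcal/mol, where B3LYP-D3(BJ)/def2-TZVP gives -46.0 kcal/mol, 0.3 kcal/mol away, inside the margin.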